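`CO[C@@:7]12[CH:2]=[CH:3][C@@H:1]([C:4](=O)[O:8]1)[CH:6]=[C:10]2C(F)(F)F`

Note to self: read the drawing before anything else. C7 carries the methoxy group and is bonded to the ring oxygen O8, to C2 and to C10. C10, right next to it, carries the trifluoromethyl group. C1 is the other bridgehead: it has one hydrogen and is bonded to the carbonyl carbon C4, to C3 and to C6. The bridge from C1 to C7 runs through C4 and O8. The ring double bonds lie between C2 and C3 and between C6 and C10.

The reaction as drawn: `CO[C@@:7]12[CH:2]=[CH:3][C@@H:1]([C:4](=O)[O:8]1)[CH:6]=[C:10]2C(F)(F)F>>CO[c:7]1[cH:2][cH:3][cH:1][cH:6][c:10]1C(F)(F)F.O=[C:4]=[O:8]`. Two bonds break, C1-C4 and C7-O8. The bridge leaves as carbon dioxide, and the six carbons C1, C2, C3, C6, C10 and C7 stay behind as a benzene ring. As drawn, from left to right, this step is a retro-Diels-Alder loss of carbon dioxide from the bicyclic adduct of a 2-pyrone and an alkyne.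

The forecaster reasoned that the methoxy lone pair would support positive character at C7 as C7-O8 stretches, and that O8 would take up negative character. Stretching C1-C4 early should put charge or radical character on C1, and the forecaster mistakenly saw nothing there to hold it: C1 lacks a donor substituent, but it is doubly allylic. The forecaster expected C7-O8 to lengthen ahead of C1-C4, and it expected C1-C4 to break in a second, later phase behind the saddle point. The path would then run in two stages despite its single saddle. The forecaster reasoned that the stable products would make the step strongly exothermic, and that the transition state would lie early. The forecaster assumed that the methoxy group would ease the first cleavage and would keep the barrier down.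

Now to the calculation: what follows is electronic energy at B3LYP-D3(BJ)/def2-SVP in the gas phase wherever nothing else is named, with each barrier counted from the minimum at the reactant end of the path. Bond orders are Wiberg bond orders in the IAO basis.

The two bonds to watch are C1-C4 and C7-O8. 1% into the stretch of the path in which the bonds change, the electronic energy at B3LYP-D3(BJ)/def2-SVP in the gas phase stands at 1.8 kcal/mol above the minimum at the reactant end of the path; C1-C4 is 1.56 Å long (bond order 0.88), C7-O8 is 1.57 Å long (0.76).

Where does the transition state lie? The transition state comes at 31% of the stretch of the path in which the bonds change. The blind forecast that the transition state would be early holds: judged by how far the bond changes have come at the transition state, 34% on average (under 40% early, over 60% late), the transition state is early; the per cent of the stretch says where it lies on the way, which is another measure.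

How high is it? The calculation gives a barrier in electronic energy above the minimum at the reactant end of the path at ωB97M-V/def2-TZVP//B3LYP-D3(BJ)/def2-SVP in the gas phase that comes to 11.0 kcal/mol. The path itself has a barrier in electronic energy above the minimum at the reactant end of the path at B3LYP-D3(BJ)/def2-SVP in the gas phase that comes to 7.0 kcal/mol. The blind forecast of 24.0 kcal/mol for the barrier in electronic energy above the minimum at the reactant end of the path at B3LYP-D3(BJ)/def2-SVP in the gas phase came out 17.0 kcal/mol too high.

Do C7-O8 and C1-C4 change together or one after the other? C7-O8 is further along than C1-C4 at the transition state. In terms of progress, C7-O8 is half changed at 32% of the stretch of the path in which the bonds change, and C1-C4 is half changed at 55% of that stretch. For the sequence, the blind forecast that C7-O8 would change before C1-C4 along the path holds: along the path C1-C4 lags behind C7-O8. The forecast that the path would run in two stages does not hold: along the path the bonds change in one stage.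

Next stop: C1-C4 and C7-O8 once more. 73% into the stretch of the path in which the bonds change, the electronic energy at B3LYP-D3(BJ)/def2-SVP in the gas phase stands at 10.0 kcal/mol below the minimum at the reactant end of the path; C1-C4 is 2.10 Å long (bond order 0.24), C7-O8 is 2.23 Å long (0.07). At 73% of that stretch the path is not yet at its end: the energy there lies 44.0 kcal/mol above the minimum at the product end of the path. The step has a reaction energy of -54.0 kcal/mol in electronic energy between the minima at the two ends of the path at B3LYP-D3(BJ)/def2-SVP in the gas phase. On the same geometries the more reliable ωB97M-V/def2-TZVP gives this step a reaction energy of -47.0 kcal/mol.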